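Trace the step `COC(=O)[N-:9]/[N+:6](C)=[N:7]/C.N#CC[C:5]#[CH:8]>>COC(=O)[N:9]1[N:6](C)[N:7](C)[C:5](CC#N)=[CH:8]1` from its reactant end to its product end, and say where its transition state lies and how high it stands.

Two bonds have to be made: N7-C5 and N9-C8. Neither side of the drawing shows a bond that is lost outright; N7-N6 drops to a single bond, and C5-C8, a triple bond on the left, is a double bond on the right. As drawn, from left to right, this step is a 1,3-dipolar cycloaddition of an azimine to an alkyne.

The first reactant, `C/[N:7]=[N+:6](\C)[N-:9]C(=O)OC`, holds a chain of three nitrogens. N9 at one end carries the methoxycarbonyl group and the formal negative charge, N6 in the middle carries a methyl group and the formal positive charge, and N7 at the other end carries a methyl group and is double-bonded to N6. The second reactant, `[CH:8]#[C:5]CC#N`, is a terminal alkyne: C8 bears the hydrogen and C5 bears the cyanomethyl group. N7 meets C5 and N9 meets C8, so the two ends of the nitrogen chain are tied to the two alkyne carbons. The product, `COC(=O)[N:9]1[CH:8]=[C:5](CC#N)[N:7](C)[N:6]1C`, holds a five-membered ring of three nitrogens and two carbons. N6 takes no new bond and keeps N9, N7 and its methyl group. C5 keeps the cyanomethyl group, and C8 keeps its hydrogen.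

What the structures leave open is the place and the height of the transition state. Two conventions are needed to follow the path. For the energies, the level is B3LYP-D3(BJ)/def2-SVP in the gas phase and the energies are given in electronic energy, unless something else is named; a barrier is counted from the complex of the two partners. For the bonds, the charges are IAO charges and the bond orders are of Wiberg's kind, in the IAO basis. The path has a single stage.

The atoms to watch are N7 and C5, and N9 and C8. In the calculation, the point at 3% of the stretch of the path in which the bonds change has an electronic energy at B3LYP-D3(BJ)/def2-SVP in the gas phase of 7.5 kcal/mol above the complex of the two partners, with 2.71 Å for N7-C5 (bond order 0.06), 2.45 Å for N9-C8 (0.08).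

Where does the transition state lie? 42% of the stretch of the path in which the bonds change lies before the transition state.

How far have the two forming bonds come there? At the transition state the two forming bonds stand, on average, at 31% of their change in bond order; under 40% counts as early and over 60% as late, so it is early; the per cent of the stretch measures something else, the place on the way.

How high does the transition state stand? The calculation finds a 15.3 kcal/mol barrier at B3LYP-D3(BJ)/def2-SVP in the gas phase, in electronic energy, above the complex of the two partners, alongside a 19.5 kcal/mol barrier at ωB97M-V/def2-TZVP//B3LYP-D3(BJ)/def2-SVP in the gas phase, in electronic energy, above the complex of the two partners.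

N7, C5, N9 and C8 are the atoms to read again. The point at 50% of the stretch of the path in which the bonds change has an electronic energy at B3LYP-D3(BJ)/def2-SVP in the gas phase of 14.4 kcal/mol above the complex of the two partners, with 2.17 Å for N7-C5 (bond order 0.40), 1.94 Å for N9-C8 (0.48). The point at 50% of that stretch is not the path's end: its energy stands 64.5 kcal/mol above the minimum at the product end of the path. The step as a whole has a reaction energy of -50.1 kcal/mol at B3LYP-D3(BJ)/def2-SVP in the gas phase, in electronic energy, between the minima at the two ends of the path.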